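Bonds to make and break in `N[C:5](O)=[CH2:7].O=[CH2:3]>>N[CH:5](O)[CH2:7][CH:3]=O`: C5-H3 and C7-C3 form, C3-H3 breaks, and C5-C7 drops to a single bond. The class of this step gathers steps that start from two molecules, drawn from a public data set and recomputed alike, in each of which, as here, a carbon-carbon bond forms, a carbon-hydrogen bond forms, a carbon-hydrogen bond breaks and a carbon-carbon double bond becomes a single bond. The sorting looks at the changing bonds and at which of them share an atom, at nothing beyond in the molecules; the members hold up to 10 non-hydrogen atoms.

Two molecules start this. One is a two-carbon alkene with C5 double-bonded to C7. C5 carries an amino group and a hydroxyl group side by side on the one carbon, and C7 is a methylene end with its two hydrogens. The other is formaldehyde: C3 is double-bonded to its oxygen and carries two hydrogens, and H3 is the one of them that moves. H3 passes from C3 to C5, and C7 attaches to C3 in the same step. At the saddle point the reacting atoms C5, C7, C3 and H3 form a ring of four atoms. New in the product, `N[CH:5](O)[CH2:7][CH:3]=O`, is a chain of three carbons: C5 now bears the amino group, the hydroxyl group, the former H3 and C7; C7 is a methylene between C5 and C3; C3 is an aldehyde carbon with its oxygen and one hydrogen.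

Electronic energies in the gas phase, barriers from the separated molecules; both levels on geometries from B3LYP-D3(BJ)/def2-SVP. From B3LYP-D3(BJ)/def2-SVP to ωB97M-V/def2-TZVP this step's barrier goes from 35.0 kcal/mol to 40.4 kcal/mol: by +5.4 kcal/mol. Eight of ten of the 86 steps of its class computed alike show a move between +1.1 kcal/mol and +5.8 kcal/mol, with a median of +3.6 kcal/mol: this step lies inside that span. What carries over to a next step computed alike is the barrier at B3LYP-D3(BJ)/def2-SVP plus the class's median, with an allowance of 2.5 kcal/mol, as an estimate of the barrier at ωB97M-V/def2-TZVP: in the class itself that held for eight of ten or more of the steps. This step's own barriers, 35.0 kcal/mol at B3LYP-D3(BJ)/def2-SVP and 40.4 kcal/mol at ωB97M-V/def2-TZVP, differ by 5.4 kcal/mol; adding the median gives 38.6 kcal/mol and leaves 1.8 kcal/mol: within the allowance. This step is itself among the 86 steps counted.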